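In `C/[C:1]([N:8]=[N+:7]=[N-:6])=[N:3]\c1ccc(Cl)cc1>>C[c:1]1[n:8][n:7][n:6][n:3]1-c1ccc(Cl)cc1`, the bond to be made is N3-N6, and no bond is drawn as broken outright. The step drawn here, read from left to right, is an azide-tetrazole ring closure.

What does the reactant hold? The carbon C1 carries a methyl group, the azide chain through N8, and a double bond to N3. N3 is an imine nitrogen and bears a para-chlorophenyl group. The azide chain runs N8, N7, N6: N7 has the formal positive charge and the terminal N6 the formal negative charge.

Which atoms have to meet? N3 and N6 are the two ends of the open chain N3, C1, N8, N7, N6. N3-N6 forms and closes that chain on itself.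

What else changes in the drawing? C1-N8 rises to a double bond, and N3-C1 and N7-N8 each drop to a single bond.

What is new in the product? It has a five-membered tetrazole ring of one carbon and four nitrogens, and the formal charges of the azide are gone. C1 now bears the methyl group as its one substituent outside the ring, and N3 the para-chlorophenyl group.

The geometries come from B3LYP-D3(BJ)/def2-SVP; the barriers, electronic energies in the gas phase, count from the reactant at its lowest located minimum. Between M06-2X/def2-TZVP and ωB97M-V/def2-TZVP this step's barrier moves by -2.9 kcal/mol: from 18.0 kcal/mol to 15.1 kcal/mol. For that change the class's median is -3.4 kcal/mol over 430 steps computed alike; eight of ten lie between -3.6 kcal/mol and -2.9 kcal/mol; this step lies at the upper edge of that span. On a next step computed alike the M06-2X/def2-TZVP barrier and the class's median together estimate the barrier that ωB97M-V/def2-TZVP would give, allowance 0.5 kcal/mol: of the steps counted, eight of ten or more bear that out. This step's own barriers, 18.0 kcal/mol at M06-2X/def2-TZVP and 15.1 kcal/mol at ωB97M-V/def2-TZVP, differ by 2.9 kcal/mol; the sum with the median is 14.6 kcal/mol, 0.5 kcal/mol the distance left: within the allowance. This step is itself among the 430 steps counted.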